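`O=[C:4]=[CH:6]F.O=[C:3]=[CH:9]C(F)(F)F`

The bonds to make and to change are C6-C3, C4-C9, C6-C4 and C9-C3, all in this drawing: `O=[C:4]=[CH:6]F.O=[C:3]=[CH:9]C(F)(F)F>>O=[C:4]1[C@@H:6](F)[C:3](=O)[C@@H:9]1C(F)(F)F`.

The step drawn here, read from left to right, is a [2+2] cycloaddition of two ketenes to a cyclobutane-1,3-dione.

One partner is the fluoroketene `O=[C:4]=[CH:6]F`. Its carbon C4 carries a double bond to oxygen and a double bond to C6, and C6 bears one hydrogen and one fluorine. The other partner is the trifluoromethyl ketene `O=[C:3]=[CH:9]C(F)(F)F`. Its carbon C3 likewise carries a double bond to oxygen and a double bond to C9, and C9 bears one hydrogen and a trifluoromethyl group. Neither molecule has a ring, and neither carries a formal charge.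

The pairing runs crosswise. C6, the carbon with the fluorine, is joined to C3, the carbonyl carbon of the other molecule, and C6-C3 is a new bond. C9, the carbon with the trifluoromethyl group, is joined to C4, and C4-C9 is the second new bond. Each ketene keeps its own carbon-carbon link: C6-C4 drops to a single bond, and C9-C3 drops to a single bond. The two carbon-oxygen double bonds stay as drawn, and no bond is lost outright.

The product is `O=[C:4]1[C@@H:6](F)[C:3](=O)[C@@H:9]1C(F)(F)F`. What is new in it is a ring of four carbons with two ketone groups on opposite corners, C4 and C3. Between them, C6 now bears fluorine and hydrogen as a drawn stereocentre, and C9 bears the trifluoromethyl group and hydrogen as another.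

Gas phase, electronic energies, barriers from the separated molecules; the geometries come from B3LYP-D3(BJ)/def2-SVP.

Between B3LYP-D3(BJ)/def2-SVP and B3LYP-D3(BJ)/def2-TZVP this step's barrier moves by +2.4 kcal/mol: from 13.3 kcal/mol to 15.7 kcal/mol.

That move has a median of +3.0 kcal/mol in its class (99 steps computed alike) and runs from +1.7 kcal/mol to +4.0 kcal/mol in eight of ten: this step lies inside that span.

For a next step of this class computed alike: add the class's median to the barrier at B3LYP-D3(BJ)/def2-SVP and allow for 1.3 kcal/mol: so near the sum came to the barrier at B3LYP-D3(BJ)/def2-TZVP in eight of ten or more of these steps.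

For this step the sum is 16.3 kcal/mol and the barrier at B3LYP-D3(BJ)/def2-TZVP 15.7 kcal/mol: 0.6 kcal/mol apart, within the allowance.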